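`C[C:7]([CH:8]=[CH2:9])=[CH2:3].CN1C(=O)[CH:6]=[CH:2]C1=O`

Six carbon atoms, C3, C7, C8, C9, C6 and C2, make up the ring in which every bond of this step changes. Four of them belong to the diene `C=CC(=C)C`, written with labels as `C[C:7]([CH:8]=[CH2:9])=[CH2:3]`, where C7 carries a methyl group and stands between the methylene end C3 and the vinyl pair C8 and C9. The other two, C6 and C2, are the alkene carbons of the imide `CN1C(=O)C=CC1=O`, written with labels as `CN1C(=O)[CH:6]=[CH:2]C1=O`, and each of them is attached to a carbonyl group of a five-membered ring. In the product `C[C:7]1=[CH:8][CH2:9][C@H:6]2C(=O)N(C)C(=O)[C@H:2]2[CH2:3]1` the two ends of the diene are tied to these two carbons. C9-C6 forms and C3-C2 forms. C9-C8 drops to a single bond, C7-C3 drops to a single bond, and C6-C2 drops to a single bond, while C8-C7 rises to a double bond. A cyclohexene results, joined to the imide ring along C6-C2. At the saddle point the reacting atoms form a ring of six atoms, and the approach is endo.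

The saddle point and the minima on both sides were optimised at B3LYP-D3(BJ)/def2-SVP in the gas phase, and every other level is a single point on those geometries. How high is the barrier, and what does the step give back? As a convention, barriers are counted from the separated molecules; unless something else is named they are given in electronic energy, in the gas phase, at B3LYP-D3(BJ)/def2-SVP. For the geometry's own level the calculation finds a barrier of 4.0 kcal/mol in electronic energy above the separated molecules at B3LYP-D3(BJ)/def2-SVP in the gas phase. Alongside it stands a reaction energy of -51.9 kcal/mol in electronic energy between the separate, relaxed molecules of the two sides at B3LYP-D3(BJ)/def2-SVP in the gas phase.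

What does the same step cost at the other levels? The level with the other basis set comes next, and it yields a barrier of 8.3 kcal/mol in electronic energy above the separated molecules at B3LYP-D3(BJ)/def2-TZVP//B3LYP-D3(BJ)/def2-SVP in the gas phase. As for the shift, set against B3LYP-D3(BJ)/def2-SVP, B3LYP-D3(BJ)/def2-TZVP//B3LYP-D3(BJ)/def2-SVP raises the barrier, counted from the separated molecules, by 4.3 kcal/mol, both in electronic energy in the gas phase. The product side comes out with a reaction energy of -43.7 kcal/mol in electronic energy between the separate, relaxed molecules of the two sides at B3LYP-D3(BJ)/def2-TZVP//B3LYP-D3(BJ)/def2-SVP in the gas phase.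

Two range-separated levels remain. One of them assigns the step a barrier of 11.2 kcal/mol in electronic energy above the separated molecules at ωB97M-V/def2-TZVP//B3LYP-D3(BJ)/def2-SVP in the gas phase. Here, set against B3LYP-D3(BJ)/def2-SVP, ωB97M-V/def2-TZVP//B3LYP-D3(BJ)/def2-SVP raises the barrier, counted from the separated molecules, by 7.2 kcal/mol, both in electronic energy in the gas phase. Its companion number is a reaction energy of -52.2 kcal/mol in electronic energy between the separate, relaxed molecules of the two sides at ωB97M-V/def2-TZVP//B3LYP-D3(BJ)/def2-SVP in the gas phase.

The remaining level returns a barrier of 12.6 kcal/mol in electronic energy above the separated molecules at ωB97X-D/def2-TZVP//B3LYP-D3(BJ)/def2-SVP in the gas phase. With it goes a reaction energy of -51.8 kcal/mol in electronic energy between the separate, relaxed molecules of the two sides at ωB97X-D/def2-TZVP//B3LYP-D3(BJ)/def2-SVP in the gas phase. Set against B3LYP-D3(BJ)/def2-SVP, ωB97X-D/def2-TZVP//B3LYP-D3(BJ)/def2-SVP raises the barrier, counted from the separated molecules, by 8.7 kcal/mol, both in electronic energy in the gas phase.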